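A: Here is the methyl member as drawn: `C[c:5]1[n:3][nH:4][c:8](=O)[nH:9]1>>[H]/[N:9]=[C:5](C)/[N:3]=[N:4]\[CH:8]=O`. The ring has five atoms: C5, N3, N4, C8 and N9. C8 carries the carbonyl oxygen, N4 carries H4, and C5 carries the methyl group.

B: And the hydrogen member?

A: `O=[c:8]1[nH:4][n:3][cH:5][nH:9]1>>[H]/[N:9]=[CH:5]/[N:3]=[N:4]\[CH:8]=O`. The skeleton and the labels are those of the other reaction. The one change is the group on C5, a hydrogen atom in place of methyl.

B: Which bonds change as drawn?

A: C8-H4 forms, N4-H4 breaks, and C8-N9 breaks, which opens the ring. The product is an open chain with a formyl group on N4.

B: Where does C5 sit relative to all that?

A: C5 itself keeps all its neighbours. It is bonded to N9, one end of the ring bond that breaks, and to N3, the neighbour of N4. The varied group is thus one atom away from a reacting atom.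

B: Then two things are open. What does the methyl group do to the barrier? And how far has each bond come at each transition state?

A: For the energies, the level is ωB97M-V/def2-TZVP//B3LYP-D3(BJ)/def2-SVP in the gas phase and the energies are given in electronic energy, unless something else is named; a barrier is counted from the minimum at the reactant end of the path. At this level of theory, going from the hydrogen member to the methyl member lowers the barrier by 2.3 kcal/mol, from 84.5 kcal/mol to 82.2 kcal/mol.

B: Where does the step end?

A: For the end of the path the calculation gives a reaction energy for the methyl member of 63.5 kcal/mol between the minima at the two ends of the path at ωB97M-V/def2-TZVP and a reaction energy for the hydrogen member of 64.5 kcal/mol. On the position along the path, at this level the transition state is late in both members.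

B: Now the bonds. C8-N9 touches the atom next to the varied group. How does it stand against the two bonds to H4?

A: A word on terms: by bond order is meant the Wiberg bond order in the IAO basis, by charge the IAO charge, at B3LYP-D3(BJ)/def2-SVP. In the calculation, C8-H4 is further along than C8-N9 at the transition state of the methyl member, and N4-H4 is further along than C8-N9 at the transition state of the methyl member.

B: And with hydrogen on C5?

A: The calculation finds that at the transition state of the hydrogen member, C8-N9 is less advanced than C8-H4, and at the transition state of the hydrogen member, C8-N9 is less advanced than N4-H4.

B: How far have the three bonds come on average?

A: This level gives that the three forming and breaking bonds have made 60% of their change in bond order on average at the transition state of the methyl member, and that the three forming and breaking bonds have made 63% of their change in bond order on average at the transition state of the hydrogen member.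

B: What about the charges on H4, N4, C8 and N9, and how evenly the bonds change?

A: Set side by side at this level, the two members are about the same in the mean share of their change in bond order that the three forming and breaking bonds have made, the charge on H4, the charge on N4, the charge on C8, the charge on N9 and the synchronicity, all at the transition state.

B: One check remains: what barriers come out at the level of the geometries?

A: There the calculation gives a barrier of 83.1 kcal/mol in electronic energy above the minimum at the reactant end of the path at B3LYP-D3(BJ)/def2-SVP in the gas phase for the methyl member and a barrier of 85.3 kcal/mol at B3LYP-D3(BJ)/def2-SVP for the hydrogen member.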